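The bonds that have to be made and broken in this step, `C[C:7](N)([CH:5]=O)[CH2:6][CH3:3]>>C[C:7](N)=[CH2:6].O=[CH:5][CH3:3]`, are these: C3-C5 forms, C7-C5 breaks and C6-C3 breaks. By its class are meant the steps of two public data sets, computed anew, that share its pattern of bonds formed, broken and changed in order between the same elements. The reactant `[CH3:3][CH2:6][C:7](C)(N)[CH:5]=O` is an aldehyde whose formyl carbon, C5, is attached to a quaternary carbon, C7. C7 bears four groups: the formyl group, an amino group, a methyl group and an ethyl group. The methylene carbon of that ethyl group is C6, and its terminal methyl carbon is C3. C5 bears one hydrogen and a doubly bonded oxygen. The carbon-oxygen double bond is drawn on both sides of the step, and so is the amino group on C7, with its two hydrogens. No hydrogen passes from one atom to another as drawn: C3 has three hydrogens on both sides, C6 has two and C5 has one. Every bond on the list of changes joins carbon to carbon, and the heteroatoms stand outside that list. One molecule enters the step and two leave it. At the saddle point, the reacting atoms C3, C5, C6 and C7 form a ring of four atoms. Beyond the three bonds named at the start, C7-C6 rises to a double bond. The products are `[CH2:6]=[C:7](C)N`, an enamine in which C7 bears the amino and methyl groups and C6 is a methylene end, and `[CH3:3][CH:5]=O`, acetaldehyde, in which the formyl carbon C5 now bears C3 as its methyl group. Counted from the minimum at the reactant end of the path: electronic energies, gas phase, geometries from B3LYP-D3(BJ)/def2-SVP throughout. This step's barrier reads 89.4 kcal/mol at B3LYP/def2-SVP and 89.7 kcal/mol at B3LYP-D3(BJ)/def2-SVP, a move by +0.3 kcal/mol. Over 413 steps of the class, computed alike, that change has a median of -0.5 kcal/mol; its middle eight tenths run from -1.3 kcal/mol to +0.1 kcal/mol: this step lies over the upper end of that span. A small median move, -0.5 kcal/mol: what counts on a next step of this class computed alike is the allowance, 0.8 kcal/mol around the barrier at B3LYP/def2-SVP with the median added: it held in eight of ten or more of these steps. This step's own sum, 88.9 kcal/mol, misses its barrier at B3LYP-D3(BJ)/def2-SVP by 0.8 kcal/mol: within the allowance; that allowance is the span's longer side: a step can lie beyond the nearer end of the span and within the allowance; without the median added the miss is 0.3 kcal/mol; this step is one of the 413 steps counted.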